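Start with what is drawn. In `[H]/[N:2]=[C:3](O)/[C:9](C)=[C:8](\N)O` four atoms stand in a row: N2, C3, C9 and C8. N2 is an imine nitrogen that bears one hydrogen. C3 carries a hydroxyl group. C9 carries a methyl group. C8, at the other end of the row, carries an amino group and a hydroxyl group.

Which bonds must change? In the product `C[C:9]1=[C:3](O)[NH:2][C:8]1(N)O` the two ends of the row are joined: C8-N2 forms, and a ring of four atoms closes. C8-C9 drops to a single bond. C3-C9 rises to a double bond. C3-N2 drops to a single bond. C8 ends as a saturated ring carbon that still holds its amino and hydroxyl groups, and N2 keeps its hydrogen.

What would one expect from these structures alone? The forecaster pictured a thermal ring closure of a four-atom pi system through one twisted transition state, and it reasoned that no intermediate would appear. The forecaster thought the closure should be costly, since the conjugation across the four atoms would be given up for a small ring. The forecaster argued that the amino and hydroxyl groups on C8 would push electron density toward the imine end, and it expected this polarization to soften the cost somewhat. The forecaster judged the product to be the less stable side, so it expected a transition state that would look like the product.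

To follow the path, a convention comes in here: what follows is electronic energy at B3LYP-D3(BJ)/def2-SVP in the gas phase wherever nothing else is named, with each barrier counted from the minimum at the reactant end of the path. For the bonds, the bond orders are of Wiberg's kind, in the IAO basis and the charges are IAO charges.

Where do the two ends of the row stand on the way to the top? The thing to look at is the gap between C8 and N2, and the calculation gives this much: at 24% of the stretch of the path in which the bonds change the electronic energy at B3LYP-D3(BJ)/def2-SVP in the gas phase is 47.1 kcal/mol above the minimum at the reactant end of the path, with C8-N2 at 2.20 Å (bond order 0.23).

How high is the top? The calculation gives a 49.4 kcal/mol barrier in electronic energy above the minimum at the reactant end of the path at B3LYP-D3(BJ)/def2-SVP in the gas phase. On the same geometries it gives a 47.1 kcal/mol barrier in electronic energy above the minimum at the reactant end of the path at ωB97M-V/def2-TZVP//B3LYP-D3(BJ)/def2-SVP in the gas phase. On the height: the blind forecast of 38.0 kcal/mol for the barrier in electronic energy above the minimum at the reactant end of the path at B3LYP-D3(BJ)/def2-SVP in the gas phase came out 11.4 kcal/mol too low.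

What does the new bond look like just past the top? Look again at the distance from C8 to N2 and at its bond order; in the calculation, at 49% of the stretch of the path in which the bonds change the electronic energy at B3LYP-D3(BJ)/def2-SVP in the gas phase is 49.3 kcal/mol above the minimum at the reactant end of the path, with C8-N2 at 1.97 Å (bond order 0.49).

Where along the bond changes does the top lie? On the position: the blind forecast that the transition state would be late does not hold: judged by how far the bond changes have come, the transition state is central.

Does the path pause anywhere between the open chain and the ring? On the shape of the path: the forecast that the path would run in one stage holds: the path has a single stage.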